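`CC(=O)/[CH:2]=[N+:9](/C)[O-:8].FC(F)(F)[C:5]#[N:1]`

Before any number, what does the drawing itself commit us to? C2 carries a carbonyl group and one hydrogen and is double-bonded to N9. N9 carries a methyl group and O8, with a positive formal charge on N9 and a negative one on O8. In the partner, C5 carries a trifluoromethyl group and is triple-bonded to N1. The reaction as drawn is `CC(=O)/[CH:2]=[N+:9](/C)[O-:8].FC(F)(F)[C:5]#[N:1]>>CC(=O)[C@@H:2]1[N:9](C)[O:8][C:5](C(F)(F)F)=[N:1]1`. The step drawn here, read from left to right, is a 1,3-dipolar cycloaddition of a nitrone to a cyano group. Two bonds form, C2-N1 and O8-C5, and at the transition state the reacting atoms make a ring of five atoms.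

How high is the barrier of this step? And what has to be known before one quoted number means anything: which kind of energy, and counted from where?

The convention comes before the answer. Unless something else is named, an energy here is an electronic energy at ωB97M-V/def2-TZVP on geometries from B3LYP-D3(BJ)/def2-SVP in the gas phase and a barrier is counted from the separated molecules. The calculation finds a barrier of 8.3 kcal/mol at ωB97M-V/def2-TZVP//B3LYP-D3(BJ)/def2-SVP in the gas phase, in electronic energy, above the separated molecules.

Is a bare electronic energy the number to quote? With zero-point energy included, the step has a barrier of 9.3 kcal/mol at ωB97M-V/def2-TZVP//B3LYP-D3(BJ)/def2-SVP in the gas phase, in electronic energy with zero-point energy, above the separated molecules. Enthalpy places the same saddle point at a barrier of 8.8 kcal/mol at ωB97M-V/def2-TZVP//B3LYP-D3(BJ)/def2-SVP in the gas phase, in enthalpy, above the separated molecules. Free energy comes next, and the step then shows a barrier of 21.5 kcal/mol at ωB97M-V/def2-TZVP//B3LYP-D3(BJ)/def2-SVP in the gas phase, in free energy (harmonic, 1 atm), above the separated molecules. Treating the low modes after Grimme brings a barrier of 22.4 kcal/mol at ωB97M-V/def2-TZVP//B3LYP-D3(BJ)/def2-SVP in the gas phase, in free energy (low modes after Grimme, 1 atm), above the separated molecules.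

One choice remains open here. A standard state fixes the concentration at which each dissolved species is counted, and a free energy depends on that choice. On the molar standard state, the harmonic treatment comes to a barrier of 19.6 kcal/mol at ωB97M-V/def2-TZVP//B3LYP-D3(BJ)/def2-SVP in the gas phase, in free energy (harmonic, 1 M), above the separated molecules. The low modes after Grimme on that same standard state come to a barrier of 20.5 kcal/mol at ωB97M-V/def2-TZVP//B3LYP-D3(BJ)/def2-SVP in the gas phase, in free energy (low modes after Grimme, 1 M), above the separated molecules.

And where does the count begin? The two partners also form a complex, a minimum at the reactant end of the path and a starting point of its own. From there the step has a barrier of 14.4 kcal/mol at ωB97M-V/def2-TZVP//B3LYP-D3(BJ)/def2-SVP in the gas phase, in electronic energy, above the complex of the two partners. The free energy from that complex stands at a barrier of 17.4 kcal/mol at ωB97M-V/def2-TZVP//B3LYP-D3(BJ)/def2-SVP in the gas phase, in free energy (harmonic, 1 M), above the complex of the two partners.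

How far apart do the two zeros lie? Counted from the complex of the two partners the barrier in electronic energy at B3LYP-D3(BJ)/def2-SVP in the gas phase is 8.0 kcal/mol higher than counted from the separated molecules. The depth of the complex is no sharp number here: in a double-zeta basis close partners borrow each other's basis functions, and that lowers both the complex and the transition state by a few kcal/mol against the separated molecules.

Where does the step lead? The path has a -19.1 kcal/mol reaction energy at B3LYP-D3(BJ)/def2-SVP in the gas phase, in electronic energy, between the minima at the two ends of the path. The step has a -24.9 kcal/mol reaction energy at ωB97M-V/def2-TZVP//B3LYP-D3(BJ)/def2-SVP in the gas phase, in electronic energy, between the minima at the two ends of the path.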